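`CC(=O)/[CH:7]=[N+:10](\C)[CH2-:3].C[CH:6]=[CH2:1]>>CC(=O)[C@@H:7]1[N:10](C)[CH2:3][C@H:6](C)[CH2:1]1`

`C/[N+:10]([CH2-:3])=[CH:7]\[C:4](C)=[O:8].CC(=O)N[CH:6]=[CH2:1]>>CC(=O)N[C@H:6]1[CH2:3][N:10](C)[C@@H:7]([C:4](C)=[O:8])[CH2:1]1`

Each of the two reactions drawn here, read from left to right, is a 1,3-dipolar cycloaddition of an azomethine ylide to an alkene.

The single change between the two structures lies on the alkene carbon C6: the methyl member carries a methyl group there, the acetamido member an acetamido group, attached through its nitrogen. C6 is a reacting atom, so the changed group sits directly on an atom that receives a new bond. Everything else is common to both members. The other alkene carbon, C1, is an unsubstituted methylene end. The azomethine ylide is one and the same molecule in both: its nitrogen N10, formally positive, bears a methyl group and links the formally negative methylene carbon C3 to C7, a carbon with one hydrogen and an acetyl group. Two bonds form, C7-C1 and C3-C6, and no bond is drawn as breaking. C1-C6 drops to a single bond, the carbon-nitrogen double bond of the ylide becomes a single bond as well, and the formal charges disappear. Each product is a pyrrolidine, a saturated five-membered ring containing one nitrogen. Its ring runs N10, C3, C6, C1, C7, with the methyl group kept on N10, the acetyl group on C7, and the methyl or acetamido group on C6.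

Electronic energy and the gas phase apply to every barrier here; gaps of 1.0 kcal/mol or less are left uncalled; a barrier means, for both members, the height above the separated molecules; no structure is optimised anew for either level: the geometries are those of B3LYP-D3(BJ)/def2-SVP.

At M06-2X/def2-TZVP one finds a barrier of 6.0 kcal/mol for the methyl member and of 4.8 kcal/mol for the acetamido member: the acetamido member has the lower barrier, by 1.2 kcal/mol.

At ωB97M-V/def2-TZVP, the methyl member has a barrier of 5.8 kcal/mol and the acetamido member one of 4.3 kcal/mol, a gap of 1.5 kcal/mol with the acetamido member as the lower.

Going from M06-2X/def2-TZVP to ωB97M-V/def2-TZVP, the barrier of the methyl member moves by -0.2 kcal/mol, that of the acetamido member by -0.5 kcal/mol: the gap (the acetamido member's barrier less the methyl member's) goes from -1.2 kcal/mol to -1.5 kcal/mol and so moves by 0.3 kcal/mol.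

Taking the counted pairs of the class together, 169 pairs of 181 reactions, the median size of a barrier's move is 0.3 kcal/mol, that of a gap's move 0.2 kcal/mol; 0.4 kcal/mol or less is the move of eight gaps in ten; of the 116 pairs with a called gap at M06-2X/def2-TZVP the order is the same at ωB97M-V/def2-TZVP for 111, the other way round for none and too close to call for 5; this pair is one of those counted.

For a further pair of this class, the gap at ωB97M-V/def2-TZVP is usually found within 0.4 kcal/mol of the gap at M06-2X/def2-TZVP; against a gap's 0.2 kcal/mol, a barrier's own median move is 0.3 kcal/mol: more, but not twice as much; these numbers leave aside how near either level comes to the truth.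

The gap of this pair moves by 0.3 kcal/mol, which lies within the 0.4 kcal/mol that covers eight cases of ten; the acetamido member has the lower barrier at M06-2X/def2-TZVP and at ωB97M-V/def2-TZVP alike: the order holds.

How often such an estimate holds was counted on some computed cases of the class; for further cases it may hold less often.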